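`O[CH3:7].[H]/N=[CH:4]/[N:6](N)N`

Four atoms, C7, H7, N6 and C4, make up the ring in which the bonds change at the saddle point of this step: `O[CH3:7].[H]/N=[CH:4]/[N:6](N)N>>[H]/N=[CH:4]/[CH2:7]O.N[NH:6]N`. Sorted by what happens to the bonds, this step stands with steps that start from two molecules, from a public data set, recomputed at one level, in which likewise a carbon-carbon bond forms, a hydrogen-nitrogen bond forms, a carbon-hydrogen bond breaks and a carbon-nitrogen bond breaks. For the class it counts which bonds change and which of them share an atom, nothing else in the molecules; no member has more than 10 non-hydrogen atoms.

One molecule, `[CH3:7]O`, is methanol. Its carbon, C7, bears the hydroxyl group and three hydrogens, and H7 is one of those hydrogens. The other molecule, `[H]/N=[CH:4]/[N:6](N)N`, has one carbon, C4. This carbon bears one hydrogen, carries a double bond to an imine nitrogen with a hydrogen of its own, and is joined by a single bond to N6. Besides C4, N6 bears two amino groups, each a nitrogen with two hydrogens. On the methanol side, C7-H7 breaks. On the other molecule, N6-C4 breaks. C7-C4 forms, joining the two carbons, and H7-N6 forms on the nitrogen that has left C4. The new carbon-carbon bond gives `[H]/N=[CH:4]/[CH2:7]O`, in which C4 bears a hydroxymethyl group where N6 stood. The new bond to hydrogen gives `N[NH:6]N`, triazane, a chain of three nitrogens whose middle atom N6 bears the former H7.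

Both barriers count from the separated molecules, at B3LYP-D3(BJ)/def2-SVP, with geometries and harmonic frequencies of that level, as ideal gases at 298.15 K and 1 atm each; in this class two molecules meet at the saddle point. To the electronic barrier are added the changes in zero-point energy and thermal enthalpy and the entropy term, which is minus the temperature times the change in entropy. This step's barrier goes from 67.8 kcal/mol in electronic energy to 79.0 kcal/mol in free energy: by +11.2 kcal/mol. By itself the entropy term is +13.4 kcal/mol: two molecules that moved freely are one unit at the saddle point, and that motion is now vibration. Counted over 130 of the class's steps, the correction has a median of +9.7 kcal/mol; the middle four fifths reach from +8.3 kcal/mol to +11.2 kcal/mol; the step told here lies at the upper end of that range. The rule to carry over: electronic barrier plus 9.7 kcal/mol gives the barrier in free energy, within 1.5 kcal/mol for at least four in five counted steps. 67.8 kcal/mol plus 9.7 kcal/mol makes 77.5 kcal/mol; computed: 79.0 kcal/mol; the gap, 1.5 kcal/mol, lies inside the margin.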